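What happens in this step, and how high is its barrier? Take it one question at a time, starting with the drawing: `COC(OC)/[C:6]([CH:5](OC)OC)=[O+:9]/[O-:2]>>COC(OC)[C:6](=[C:5](OC)OC)[O:9][OH:2]`. C5 carries two methoxy groups and the hydrogen H5. Its neighbour C6 bears a second carbon with two methoxy groups of its own. C6 is also double-bonded to O9, which has a formal positive charge, and O9 is joined to O2, which has a formal negative charge.

The step drawn here, read from left to right, is a 1,4-shift of a hydrogen from the syn alkyl group of a carbonyl oxide to its end oxygen.

So H5-O2 forms and H5-C5 breaks. In the drawing, C5-C6 rises to a double bond and C6-O9 drops to a single bond. One convention for what comes next: the charges are IAO charges and the bond orders are of Wiberg's kind, in the IAO basis, at B3LYP-D3(BJ)/def2-SVP.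

A blind forecast was made from the structures alone. The forecaster reasoned that the two methoxy groups on C5 would stabilise the new double bond in the product. It expected that stabilisation to reach the transition state as well. It expected the barrier to lie below that of a plain alkyl-substituted carbonyl oxide. The forecaster expected H5-C5 to be stretched at the transition state and H5-O2 to be still long. It reasoned that the stretched carbon-hydrogen bond should have lost a good part of its order, while the oxygen-hydrogen bond should have gained less of its final order. It concluded that H5-C5 would be further along than H5-O2.

Now to the transition state: how long are the two bonds there? The optimised transition state has a single imaginary frequency of 1626i cm-1 and 1.31 Å for H5-O2 and 1.39 Å for H5-C5 at the transition state. For scale, the path has H5-C5 measuring 1.11 Å at the reactant end of the path and H5-O2 measuring 0.98 Å at the product end of the path. The blind forecast of 1.30 Å for H5-O2 at the transition state came out 0.01 Å too short, which counts as a hit. On the breaking bond, the forecast of 1.28 Å for H5-C5 came out 0.11 Å too short.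

How far has each bond come? H5-O2 stands at 50% of its change in bond order, and H5-C5 stands at 49% of its change in bond order. The structure there carries a bond order of 0.41 for H5-O2 and a bond order of 0.45 for H5-C5. In the heavy-atom frame the calculation has a bond order of 1.22 for C5-C6 and a bond order of 1.31 for C6-O9. The step has a synchronicity of 0.99 at the transition state. The blind forecast that H5-C5 would be further along than H5-O2 at the transition state does not hold: H5-O2 and H5-C5 are about equally far along at the transition state. The saddle point is central, and the path has a single stage.

What about the charge on the end oxygen, which receives the hydrogen? The calculation has a charge of -0.44 e on O2 at the reactant end of the path and then a charge of -0.36 e on O2 at the transition state.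

That leaves the energy, so we need a convention for it too. Energies are given in enthalpy at ωB97M-V/def2-TZVP//B3LYP-D3(BJ)/def2-SVP in the gas phase, unless something else is named, and a barrier is counted from the reactant at its lowest located minimum. How high is the top of the path? The calculation arrives at a barrier in enthalpy above the reactant at its lowest located minimum at ωB97M-V/def2-TZVP//B3LYP-D3(BJ)/def2-SVP in the gas phase that comes to 16.5 kcal/mol. The blind forecast of 14.0 kcal/mol for the barrier in enthalpy above the reactant at its lowest located minimum at ωB97M-V/def2-TZVP//B3LYP-D3(BJ)/def2-SVP in the gas phase came out 2.5 kcal/mol too low.

And where does the step end? The two sides are separated by a reaction energy in enthalpy between the separate, relaxed molecules of the two sides at ωB97M-V/def2-TZVP//B3LYP-D3(BJ)/def2-SVP in the gas phase that comes to -29.7 kcal/mol.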